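In `C1O[C-:9]1[NH+:2]=[CH2:3].C[CH3:7]>>C[CH2:7][CH2:3][NH:2][CH:9]1CO1`, the methylene carbon C3, which bears two hydrogens, is doubly bonded to the positively charged nitrogen N2; N2 bears one hydrogen and is bonded to C9, which carries a formal negative charge; and C7 in the other molecule bears a methyl group, H7 and two further hydrogens. What changes in this step is this: a carbon-carbon bond forms, a carbon-hydrogen bond forms, a carbon-hydrogen bond breaks and a carbon-nitrogen double bond becomes a single bond; the class of this step holds steps that start from two molecules, taken from a public data set and computed anew, that share one pattern of such changes with it. Membership goes by the changing bonds and by which of them share an atom, not by what else the molecules bear; the largest member has 9 non-hydrogen atoms. C9 belongs to a three-membered ring in `[CH2:3]=[NH+:2][C-:9]1CO1`, along with one oxygen atom and one methylene carbon, and it bears no hydrogen. The two carbons of ethane, `C[CH3:7]`, are equivalent as drawn. The hydrogen H7 changes its carbon: C7-H7 breaks and C9-H7 forms, and the formal negative charge on C9 is gone as drawn. In the same step C3-C7 forms, a new bond that links the two molecules, and C3-N2 drops to a single bond, which leaves N2 neutral as drawn. In the neutral product `C[CH2:7][CH2:3][NH:2][CH:9]1CO1`, C9 bears the former H7 beside its two ring bonds and N2, and N2 bears a propyl chain that runs from C3 through C7 to the methyl carbon. In this class two molecules meet at the saddle point; level, geometries and harmonic frequencies: B3LYP-D3(BJ)/def2-SVP; ideal gases, 298.15 K, 1 atm each; barriers count from the separated molecules. From electronic to Gibbs free energy a barrier adds three changes: zero-point energy, thermal enthalpy, and entropy times minus the temperature. This step has an electronic barrier of 23.4 kcal/mol; in free energy it stands at 31.4 kcal/mol: a correction of +8.0 kcal/mol. By itself the entropy term is +10.2 kcal/mol: two molecules that moved freely are one unit at the saddle point, and that motion is now vibration. In the 47 steps counted for this class the median correction is +9.7 kcal/mol, four in five from +8.0 kcal/mol to +11.7 kcal/mol; this step's correction lies at the lower end of that range. On a further step of the class add 9.7 kcal/mol to the electronic barrier and keep a margin of 2.0 kcal/mol: that held in at least four of five counted steps. Checked on this step itself: 33.1 kcal/mol from the rule, 31.4 kcal/mol from the calculation, a distance of 1.7 kcal/mol, inside the margin.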